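Notes to self, barrier bookkeeping for `C[C:3](=[O:6])[N-:2][N+:1]#[C:7]c1ccc(Br)cc1>>C[c:3]1[o:6][c:7](-c2ccc(Br)cc2)[n:1][n:2]1`. One bond to make: C7-O6 forms, and it closes the ring. Nothing on the drawing breaks outright, yet the drawn order of other bonds changes as well. Among them, C3-O6 drops to a single bond, N2-C3 rises to a double bond, and C7-N1 drops from triple to double. The left side carries formal charges, minus on N2 and plus on N1; the right side carries none. The methyl group stays on C3 and the bromophenyl group stays on C7. The new ring has five members.

The step drawn here, read from left to right, is a ring closure of an N-acyl nitrile imine to a 1,3,4-oxadiazole.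

How high is the saddle point between these two structures? And what exactly do I mean when I write "the barrier": counted from which zero, and with which level of theory? Pin both down now, so that I quote the right number later. Barriers are counted from the reactant at its lowest located minimum; unless something else is named they are given in electronic energy, in the gas phase, at ωB97M-V/def2-TZVP//B3LYP-D3(BJ)/def2-SVP. On that footing the calculation finds a 4.3 kcal/mol barrier in electronic energy above the reactant at its lowest located minimum at ωB97M-V/def2-TZVP//B3LYP-D3(BJ)/def2-SVP in the gas phase.

Now the zero. This is one molecule going to one molecule, so there are no separated partners and no complex of two to choose between. Is there a second count for this saddle point? The same saddle point also carries a 4.4 kcal/mol barrier in electronic energy above the minimum at the reactant end of the path at ωB97M-V/def2-TZVP//B3LYP-D3(BJ)/def2-SVP in the gas phase.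

Next question: what happens to the number when the structures stay and the level of theory changes? On the geometries optimised at B3LYP-D3(BJ)/def2-SVP, the saddle point's and those of the minima on both sides, the barrier in electronic energy above the reactant at its lowest located minimum in the gas phase comes to 5.9 kcal/mol at B3LYP-D3(BJ)/def2-SVP, 7.5 kcal/mol at M06-2X/def2-TZVP, 5.7 kcal/mol at PBE0-D3(BJ)/def2-TZVP, 6.4 kcal/mol at ωB97X-D/def2-SVP and 4.3 kcal/mol at ωB97M-V/def2-TZVP. Now each shift against the level of the geometry, one at a time. To begin with, going from B3LYP-D3(BJ)/def2-SVP to M06-2X/def2-TZVP//B3LYP-D3(BJ)/def2-SVP, in electronic energy in the gas phase, raises the barrier, counted from the reactant at its lowest located minimum, by 1.6 kcal/mol. Next, going from B3LYP-D3(BJ)/def2-SVP to PBE0-D3(BJ)/def2-TZVP//B3LYP-D3(BJ)/def2-SVP, in electronic energy in the gas phase, moves the barrier, counted from the reactant at its lowest located minimum, by 0.2 kcal/mol, which counts as about the same. And finally, going from B3LYP-D3(BJ)/def2-SVP to ωB97X-D/def2-SVP//B3LYP-D3(BJ)/def2-SVP, in electronic energy in the gas phase, moves the barrier, counted from the reactant at its lowest located minimum, by 0.5 kcal/mol, which counts as about the same.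

Where does the ring closure end up, relative to where it began? The closure has a -33.6 kcal/mol reaction energy in electronic energy between the minima at the two ends of the path at B3LYP-D3(BJ)/def2-SVP in the gas phase. The closure also has a -42.5 kcal/mol reaction energy in electronic energy between the minima at the two ends of the path at ωB97M-V/def2-TZVP//B3LYP-D3(BJ)/def2-SVP in the gas phase.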